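Notes to self on this pair. Read the structures first. Phenyl member: `c1ccc([C:3]([CH:1]=[C:2]=[O:8])=[O:4])cc1.C=C[CH:5]=[O:10]>>C=C[C@@H:5]1[O:4][C:3](c2ccccc2)=[CH:1][C:2](=[O:8])[O:10]1`. Isopropoxy member: `CC(C)O[C:3](=[O:4])[CH:1]=[C:2]=[O:8].C=C[CH:5]=[O:10]>>C=C[C@@H:5]1[O:4][C:3](OC(C)C)=[CH:1][C:2](=[O:8])[O:10]1`. The partner `C=C[CH:5]=[O:10]` is the same in both, and its C5 and O10 are the atoms that react. The one change is the group on C3: phenyl in one member, isopropoxy in the other. C3 is bonded to O4 and to C1, and C1 is bonded to C2, the ketene carbon. Two bonds form, O4-C5 and C2-O10. O4-C3 drops to a single bond, C3-C1 rises to a double bond, C1-C2 drops to a single bond, and C5-O10 drops to a single bond. Both drawn products have a six-membered ring. So the varied group stands next to O4, an end of one forming bond, and C1 lies between it and C2, an end of the other.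

From these structures the forecaster reasoned that C2 would be a hard electrophile for O10 to approach, and that its quality would set the larger part of the barrier. The isopropoxy oxygen should feed electron density through C3 and C1 into the cumulated system, and C2 should end up less electrophilic. That donation might also make O4 a somewhat better nucleophile, but the forecaster judged that the C2-O10 contact would be the leading event. The phenyl ring should conjugate with the acyl carbonyl without strong donation, and C2 should stay electrophilic. The forecaster concluded that the phenyl member would have the lower barrier, and it guessed a size for the gap.

The level is ωB97M-V/def2-TZVP//B3LYP-D3(BJ)/def2-SVP in the gas phase and the energies are given in electronic energy, unless something else is named; a barrier is counted from the separated molecules. The blind forecast that the phenyl member would have the lower barrier holds: the barrier in electronic energy above the separated molecules at ωB97M-V/def2-TZVP//B3LYP-D3(BJ)/def2-SVP in the gas phase for the isopropoxy member, 7.8 kcal/mol, is higher than that for the phenyl member, 5.6 kcal/mol. On the size of the gap, the blind forecast of 2.0 kcal/mol for the gap by which the phenyl member would lie below the other, both barriers taken in electronic energy above the separated molecules at ωB97M-V/def2-TZVP//B3LYP-D3(BJ)/def2-SVP in the gas phase, came out 0.2 kcal/mol too small, which counts as a hit. Across the pair, the barrier in electronic energy above the separated molecules at ωB97M-V/def2-TZVP//B3LYP-D3(BJ)/def2-SVP in the gas phase of the isopropoxy member lies 2.2 kcal/mol above that of the phenyl member.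

Now the transition states. The bond orders are of Wiberg's kind, in the IAO basis, at B3LYP-D3(BJ)/def2-SVP. The transition state is early in both members. Take O4-C5, on the atom bonded to C3. In the calculation, the share of its change in bond order that O4-C5 has made at the transition state of the phenyl member, 14%, is smaller than that at the transition state of the isopropoxy member, 23%. Then C2-O10, reached from C3 through C1. Here the share of its change in bond order that C2-O10 has made at the transition state of the isopropoxy member, 43%, is larger than that at the transition state of the phenyl member, 28%. Within the isopropoxy member, at the transition state of the isopropoxy member, C2-O10 is further along than O4-C5. For how evenly the two bonds change, the synchronicity at the transition state of the phenyl member, 0.67, and that at the transition state of the isopropoxy member, 0.69, are about the same. For where the step ends, the reaction energy in electronic energy between the separate, relaxed molecules of the two sides at ωB97M-V/def2-TZVP//B3LYP-D3(BJ)/def2-SVP in the gas phase for the phenyl member, -27.6 kcal/mol, is lower than that for the isopropoxy member, -14.1 kcal/mol. Back at the transition state, the mean share of their change in bond order that the two forming bonds have made at the transition state of the phenyl member, 21%, is smaller than that at the transition state of the isopropoxy member, 33%.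

Does that mean share go along with the barrier in this pair?

In this pair the lower barrier in electronic energy above the separated molecules at ωB97M-V/def2-TZVP//B3LYP-D3(BJ)/def2-SVP in the gas phase goes with the smaller mean share of their change in bond order that the two forming bonds have made at the transition state.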